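A: On seeing the structures, the forecaster thought that nothing would need to approach from outside.

B: Which structures?

A: This step: `C[C:1](CF)=[O+:8][BH3-:9]>>C[C@H:1](CF)[O:8][BH2:9]`.

B: What kind of step is that?

A: The step drawn here, read from left to right, is a hydride shift from boron to carbon in the Lewis adduct of a borane and a carbonyl compound.

B: Read me the drawing, atom by atom.

A: On the left, C1 carries a methyl group and a fluoromethyl group and is double-bonded to O8. O8 is bonded to B9, with the formal positive charge on O8 and the formal negative charge on B9. B9 carries H9 and two further hydrogens. On the right, the former H9 is bonded to C1, and the formal charges are gone. The H9-C1 bond forms, the B9-H9 bond breaks, and C1-O8 drops to a single bond.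

B: What would make C1 ready to take that hydrogen?

A: The forecaster reasoned that boron bound to O8 would leave C1 with a strong partial positive charge. It pictured a hydride on B9 lying close to C1. The methyl group was expected to slow the attack slightly, but the fluoromethyl group was expected to pull electron density away and make C1 more electrophilic.

B: And the balance of those two groups?

A: The forecaster concluded that the ketone would be activated and quite reactive. It expected a barrier lower than that of a plain dialkyl ketone complex of the same kind.

B: What would the transition state look like from there?

A: The forecaster argued that the step would be strongly exothermic, since a weak dative boron-oxygen interaction and a carbon-oxygen pi bond would be traded for a strong covalent boron-oxygen bond and a carbon-hydrogen bond. It reasoned that this would place the transition state on the reactant side. The hydride should have moved only partly toward carbon. B9-H9 should be stretched past its normal length, and H9-C1 should stay longer than a finished carbon-hydrogen bond. The forecaster concluded that the transition state would be early.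

B: Now the calculation. On what footing do its energies stand?

A: Energies are given in electronic energy at B3LYP-D3(BJ)/def2-TZVP//B3LYP-D3(BJ)/def2-SVP in the gas phase, unless something else is named, and a barrier is counted from the minimum at the reactant end of the path.

B: Start with the surroundings. What does a continuum model do to the climb?

A: Going from the gas phase to the SMD (solvation model based on density) continuum model of toluene at B3LYP-D3(BJ)/def2-SVP, in electronic energy, raises the barrier, counted from the reactant at its lowest located minimum, by 1.2 kcal/mol.

B: And with the second solvent?

A: Going from the gas phase to the SMD (solvation model based on density) continuum model of acetonitrile at B3LYP-D3(BJ)/def2-SVP, in electronic energy, raises the barrier, counted from the reactant at its lowest located minimum, by 2.7 kcal/mol.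

B: How high is the climb itself, method by method?

A: The barrier in electronic energy above the minimum at the reactant end of the path in the gas phase, always with the saddle point and the minima on both sides as optimised at B3LYP-D3(BJ)/def2-SVP, comes to 15.0 kcal/mol at B3LYP-D3(BJ)/def2-SVP, 14.8 kcal/mol at B3LYP/6-31G(d), 14.6 kcal/mol at PBE0-D3(BJ)/def2-SVP, 13.7 kcal/mol at ωB97X-D/def2-TZVP and 13.7 kcal/mol at B3LYP-D3(BJ)/def2-TZVP. The blind forecast of 9.0 kcal/mol for the barrier in electronic energy above the minimum at the reactant end of the path at B3LYP-D3(BJ)/def2-TZVP//B3LYP-D3(BJ)/def2-SVP in the gas phase came out 4.7 kcal/mol too low.

B: On to the geometry. Where does H9 stand relative to C1?

A: The product carries an H9-C1 distance of 1.10 Å at the product end of the path. The optimised transition state has an H9-C1 distance of 2.13 Å at the transition state. The forecast of 1.45 Å for H9-C1 came out 0.68 Å too short.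

B: And the bond that breaks?

A: The reactant has a B9-H9 distance of 1.23 Å at the reactant end of the path, and the saddle geometry gives a B9-H9 distance of 1.23 Å at the transition state. For the boron-hydrogen distance, the forecast of 1.38 Å for B9-H9 came out 0.15 Å too long.

B: How far have the bonds come in electronic terms?

A: By bond order is meant the Wiberg bond order in the IAO basis, by charge the IAO charge, at B3LYP-D3(BJ)/def2-SVP. The two bonds of the hydrogen shift appear as H9-C1 with a bond order of 0.04 at the transition state and B9-H9 with a bond order of 0.90. Around them the structure has C1-O8 with a bond order of 1.51 and B9-O8 with a bond order of 0.49.

B: Put those on a scale from reactant to product.

A: H9-C1 has covered 3% of the way to its product bond order, and B9-H9 has covered 6% of the way to its product bond order. On average the two forming and breaking bonds stand at 4% of their change in bond order. B9-H9 and H9-C1 are about equally far along at the transition state.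

B: How many stages does the path have?

A: The path runs in one stage. As for the position of the transition state on that path, the blind forecast that the transition state would be early holds: this is an early transition state.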